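Bonds to make and break, read off `C[C:6]1=[CH:2][CH:8]=[C:9](c2ccncc2)[CH2:5][S:3](=O)(=O)[CH2:10]1>>C[C:6](/[CH:2]=[CH:8]\[C:9](c1ccncc1)=[CH2:5])=[CH2:10].O=[S:3]=O`: C5-S3 and C10-S3 break, and what gets made is a set of second bonds between carbons that are already neighbours. As drawn, from left to right, this step is a cheletropic loss of sulfur dioxide from a 2,7-dihydrothiepine 1,1-dioxide to a hexa-1,3,5-triene whose middle double bond is cis along the chain.

Reactant first. It is a seven-membered ring of six carbons and one sulfur. S3 is a sulfonyl sulfur: it carries two oxygens and stands between the methylene carbons C5 and C10, each with two hydrogens. On one side, C5 is attached to C9, which is double-bonded to C8 and carries the pyridine ring, joined through the carbon opposite that ring's nitrogen. On the other side, C10 is attached to C6, which is double-bonded to C2 and carries a methyl group. C2 and C8 bear one hydrogen each and are joined by a single bond, which links the two ring double bonds into one conjugated stretch.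

Now what is new. S3 departs with its two oxygens as sulfur dioxide, a separate molecule, and the carbons open out into a chain. C5-C9 rises to a double bond, C8-C2 rises to a double bond, and C6-C10 rises to a double bond. C9-C8 drops to a single bond, and C2-C6 drops to a single bond. C5 and C10 are now the methylene ends of the chain.

Both barriers count from the reactant at its lowest located minimum, at B3LYP-D3(BJ)/def2-SVP in the gas phase, with geometries and harmonic frequencies of that level; in this class one molecule passes through the saddle point. A barrier with zero-point energy is the electronic barrier plus the change in the energy that vibrations retain at absolute zero. This step's barrier goes from 23.4 kcal/mol in electronic energy to 20.5 kcal/mol with zero-point energy: by -2.9 kcal/mol. -2.7 kcal/mol is the median correction over 109 of the class's steps, and -3.0 kcal/mol to -2.5 kcal/mol holds four in five of them; the step told here lies inside that range. With only the electronic barrier of a further step in hand: take off 2.7 kcal/mol, keep 0.3 kcal/mol as margin; at least four of five counted steps lay inside. 23.4 kcal/mol less 2.7 kcal/mol leaves 20.7 kcal/mol; computed: 20.5 kcal/mol; the gap, 0.2 kcal/mol, lies inside the margin. This step's electronic barrier is better taken from ωB97M-V/def2-TZVP, which on the same geometries gives 39.7 kcal/mol.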